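What does exchanging one group on the carbon that takes up a migrating hydrogen do to the barrier of the shift?

The cyano member is drawn as `C[C:5]([CH3:2])=[C:7](C)[CH-:6][N+:8]#[C:9]C#N>>C[C:5](=[CH2:2])/[C:7](C)=[CH:6]\[N:8]=[CH:9]\C#N`. The 4-chlorophenyl member starts from `C[C:5]([CH3:2])=[C:7](C)[CH-:6][N+:8]#[C:9]c1ccc(Cl)cc1` and ends at `[CH2:2]=[C:5](C)/[C:7](C)=[CH:6]\[N:8]=[CH:9]\c1ccc(Cl)cc1`, and its atoms carry the same labels. In each member H2 leaves the methyl carbon C2 and lands on C9, at the other end of the chain. H2-C2 breaks and H2-C9 forms. Along the chain, C2-C5 rises to a double bond, C5-C7 drops to a single bond, C7-C6 rises to a double bond and N8-C9 drops from a triple to a double bond.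

Where does the change sit? The group that varies stands directly on C9, the carbon triply bonded to N8 in the reactant, and C9 is an atom that takes on a new bond. C2, the carbon that gives up H2, carries the same substituents in both members.

Three things are open. How high is the barrier in each member? How do the two bonds to H2 stand at each transition state? Where does each step end?

Take the barrier. The level is ωB97M-V/def2-TZVP//B3LYP-D3(BJ)/def2-SVP in the gas phase, the energies are given in electronic energy and a barrier is counted from the reactant at its lowest located minimum, unless something else is named. From the cyano member to the 4-chlorophenyl member the barrier in electronic energy above the reactant at its lowest located minimum at ωB97M-V/def2-TZVP//B3LYP-D3(BJ)/def2-SVP in the gas phase goes down by 2.1 kcal/mol, from 16.6 kcal/mol to 14.5 kcal/mol.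

Now the saddle points, beginning at C9, the atom with the group, and then moving to C2, where the old bond is breaking. H2-C9 at the transition state of the cyano member, 1.44 Å, is longer than H2-C2, 1.29 Å. The optimised structure of the other member has its own pair of distances. H2-C2 at the transition state of the 4-chlorophenyl member, 1.28 Å, is shorter than H2-C9, 1.46 Å.

A distance tells where the atoms stand, and a bond order tells how far each bond has changed. Bond orders are Wiberg bond orders in the IAO basis, at B3LYP-D3(BJ)/def2-SVP. How evenly do the two bonds to H2 change? H2-C2 and H2-C9 are about equally far along at the transition state of the cyano member, and H2-C2 and H2-C9 are about equally far along at the transition state of the 4-chlorophenyl member. With one member set beside the other, the two members are about the same in the H2-C9 distance, the H2-C2 distance, the mean share of their change in bond order that the two forming and breaking bonds have made and the synchronicity, all at the transition state.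

Where does each step end? The formal charges that the reactants carry on C6 and N8 are gone in the drawn products, and the former H2 sits on C9 in both. The reaction energy in electronic energy between the reactant and the product, each at its lowest located minimum at ωB97M-V/def2-TZVP//B3LYP-D3(BJ)/def2-SVP in the gas phase for the 4-chlorophenyl member, -28.3 kcal/mol, is lower than that for the cyano member, -24.3 kcal/mol.

One question remains: what does the pair of barriers look like with the method used for the geometries? The barrier in electronic energy above the reactant at its lowest located minimum at B3LYP-D3(BJ)/def2-SVP in the gas phase for the cyano member, 13.9 kcal/mol, is higher than that for the 4-chlorophenyl member, 11.5 kcal/mol.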